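Start with the diazo carbon of `C[C:9](c1ccccc1)=[N+:3]=[N-:1]`: you can see that C9 carries a methyl group and a phenyl group. Now look at `CC[C:9](C)=[N+:3]=[N-:1]`, where the methyl group stays and an ethyl group stands in place of the phenyl group. The partner in both cases is `FC[C:5]#[CH:8]`, with the fluoromethyl group on C5 and a hydrogen on C8. Here is the phenyl case as drawn: `C[C:9](c1ccccc1)=[N+:3]=[N-:1].FC[C:5]#[CH:8]>>C[C@:9]1(c2ccccc2)[N:3]=[N:1][CH:8]=[C:5]1CF`. Which bonds form? C9-C5 and N1-C8, in the same step, closing a ring of five atoms. And where does the change sit? On C9 itself, an atom that gets a new bond.

What would you expect from the structures alone? The forecaster reasoned that the phenyl group would be conjugated with the diazo unit and would spread charge from C9 into the ring. It reasoned that this conjugation would be lost as C9 became a quaternary centre, adding to the distortion cost. It thought that the ethyl group would offer no such conjugation and would leave the diazo carbon the stronger nucleophile. The forecaster expected the ethyl member to have the lower barrier and guessed a size for the gap.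

Energies are given in electronic energy at ωB97M-V/def2-TZVP//B3LYP-D3(BJ)/def2-SVP in the gas phase and a barrier is counted from the separated molecules, unless something else is named. The blind forecast that the ethyl member would have the lower barrier holds: the barrier in electronic energy above the separated molecules at ωB97M-V/def2-TZVP//B3LYP-D3(BJ)/def2-SVP in the gas phase for the phenyl member, 13.2 kcal/mol, is higher than that for the ethyl member, 11.2 kcal/mol. On the size of the gap, the blind forecast of 2.5 kcal/mol for the gap by which the ethyl member would lie below the other, both barriers taken in electronic energy above the separated molecules at ωB97M-V/def2-TZVP//B3LYP-D3(BJ)/def2-SVP in the gas phase, came out 0.5 kcal/mol too large, which counts as a hit. Put the phenyl group on C9 in place of the ethyl group, and you find that the barrier in electronic energy above the separated molecules at ωB97M-V/def2-TZVP//B3LYP-D3(BJ)/def2-SVP in the gas phase of the phenyl member lies 2.0 kcal/mol above that of the ethyl member.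

Now open up the two transition states. The bond orders are of Wiberg's kind, in the IAO basis, at B3LYP-D3(BJ)/def2-SVP. Begin with C9-C5, the bond at the changed atom. The phenyl member shows C9-C5 at 2.32 Å and N1-C8 at 2.19 Å at the transition state of the phenyl member, and the ethyl member shows C9-C5 at 2.34 Å and N1-C8 at 2.25 Å at the transition state of the ethyl member. The two members are about the same in the C9-C5 distance, the share of its change in bond order that C9-C5 has made and the share of its change in bond order that N1-C8 has made, all at the transition state. How evenly do the two new bonds form in each member? N1-C8 and C9-C5 are about equally far along at the transition state of the phenyl member, and at the transition state of the ethyl member, C9-C5 and N1-C8 are about equally far along. Where on the path do these structures stand? You can read that the transition state is early in both members. And where does each path end? The reaction energy in electronic energy between the separate, relaxed molecules of the two sides at ωB97M-V/def2-TZVP//B3LYP-D3(BJ)/def2-SVP in the gas phase for the ethyl member, -62.3 kcal/mol, is lower than that for the phenyl member, -55.4 kcal/mol.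

That leaves N1-C8, the bond at the other end of the diazo unit. N1-C8 at the transition state of the phenyl member, 2.19 Å, is shorter than that bond at the transition state of the ethyl member, 2.25 Å. How does the barrier go with the N1-C8 distance at the transition state?

In this pair the lower barrier in electronic energy above the separated molecules at ωB97M-V/def2-TZVP//B3LYP-D3(BJ)/def2-SVP in the gas phase goes with the longer N1-C8 distance at the transition state.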